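Which bonds have to be made and broken in `CC(C)(C)[C:3](=O)[O:7]/[C:5](C)=[N:9]/C>>CC(C)(C)[C:3](=O)[N:9](C)[C:5](C)=[O:7]`, and what barrier does the calculation give for that change? The step drawn here, read from left to right, is a Mumm rearrangement. N9-C3 is the bond to make, and O7-C3 is the bond to break. The reactant is an open chain with no ring. C3 is a carbonyl carbon: it bears a doubly bonded oxygen and a tert-butyl group, and its third bond runs to O7. O7 is a bridging oxygen with two single bonds, one to C3 and one to C5. C5 bears a methyl group and is joined to N9 by a double bond. N9 carries a methyl group of its own and has no bond to C3 in the reactant. Two further bonds change their order. C5-O7 rises to a double bond. C5-N9 drops to a single bond. The carbonyl oxygen on C3, the tert-butyl group and both methyl groups take no part in the bond changes as drawn: each stays on the atom that bears it in the reactant. No atom enters or leaves, and the two structures are isomers. New in the product is the N9-C3 bond: N9 now bears three single bonds, to C3, to C5 and to its methyl group, and C5 bears a doubly bonded O7 beside its methyl group, which puts two carbonyl groups on one nitrogen. Gas phase, electronic energies, barriers from the reactant at its lowest located minimum; the geometries come from B3LYP-D3(BJ)/def2-SVP. From B3LYP-D3(BJ)/def2-SVP to ωB97M-V/def2-TZVP this step's barrier goes from 18.0 kcal/mol to 19.2 kcal/mol: by +1.2 kcal/mol. Of its class 39 steps are computed alike: for them that move has a median of +1.9 kcal/mol, and eight of ten lie between +0.8 kcal/mol and +2.7 kcal/mol: this step lies inside that span. The barrier at B3LYP-D3(BJ)/def2-SVP with the class's median added came within 1.1 kcal/mol of the barrier at ωB97M-V/def2-TZVP in eight of ten or more of these steps: allow for as much on a next step of the class. This step's own sum, 19.9 kcal/mol, misses its barrier at ωB97M-V/def2-TZVP by 0.7 kcal/mol: within the allowance.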